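The question set is this one step: `[N:5](CCC)(Cc1cc2cc(S(=O)(N)=O)oc2s1)CCC[CH2:6][Br:3]>>C(C[N+:5]1([CH2:6]CCC1)Cc1cc2c(oc(c2)S(N)(=O)=O)s1)C.[Br-:3]`. At its transition state, how long are the bonds that change, and what height does the step demand?

The step is a displacement of bromide by an amine of the same chain, which closes a ring.

The reactant is a tertiary amine. N5 carries a propyl group, a methylene group joined to a fused pair of rings bearing the sulfonamide group, and a chain of four carbons whose terminal carbon, C6, bears Br3. The product side shows a five-membered ring with a formally cationic nitrogen, beside a bromide ion. Two bonds change: N5-C6 forms and C6-Br3 breaks. Both meet at C6, an unbranched methylene carbon.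

How long is the carbon-bromine bond before anything changes? The reactant has C6-Br3 measuring 1.95 Å at the reactant end. What do the two bonds measure at the saddle point? The optimised structure there has lengths of 1.99 Å for N5-C6 and 2.54 Å for C6-Br3 at the transition state. The product shows N5-C6 at 1.53 Å in the path's last minimum.

How far has each bond changed at the saddle point? Here, the bond orders are of Wiberg's kind, by GFN2-xTB. The transition state carries a bond order of 0.36 for N5-C6 at the saddle point and a bond order of 0.52 for C6-Br3.

How high is the step, then? OrbMol v2 (a neural network potential) gave energies and coordinates. For this step, counting starts at the starting minimum, with gas-phase electronic energy, unless said otherwise. The calculation arrives at a barrier that comes to 26.6 kcal/mol. And where does the step finish in energy? The two sides differ by a reaction energy of 2.3 kcal/mol from start to end of the path, where the products remain together as an ion pair. One initial conformer lies behind the barrier. The potential was trained to match ωB97M-V with def2-TZVPD. The uphill reaction energy belongs to the gas phase. A polar solvent stabilises the ammonium and bromide ions, and there such a ring closure runs downhill.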